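The bonds to be made in `CC[C:9](C)=[N+:2]=[N-:8].C1CC1[C:5]#[CH:4]>>CC[C@:9]1(C)[N:2]=[N:8][CH:4]=[C:5]1C1CC1` are C9-C5 and N8-C4, while C9-N2 and C5-C4 stay in place at a reduced bond order. The step drawn here, read from left to right, is a 1,3-dipolar cycloaddition of a diazo compound to an alkyne.

The diazo compound `CC[C:9](C)=[N+:2]=[N-:8]` has its reacting carbon, C9, in the middle of a short carbon chain: C9 carries a methyl group and an ethyl group and bears no hydrogen. C9 is doubly bonded to N2, and N2 is doubly bonded to the terminal nitrogen N8. N2 bears a formal positive charge and N8 a formal negative charge. The alkyne `[CH:4]#[C:5]C1CC1` is terminal: C4 bears one hydrogen, and C5 bears a cyclopropyl group, a three-membered carbon ring attached through one of its carbons. C5-C4 is the triple bond of this molecule. The cyclopropyl ring stays intact as drawn.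

The reaction as drawn joins the substituted carbon of the diazo compound to the substituted carbon of the alkyne: C9 goes to C5, the carbon with the cyclopropyl group, and the terminal nitrogen N8 goes to C4, the carbon with the hydrogen. C9-N2 drops to a single bond, and C5-C4 is drawn as a double bond on the product side. The formal charges on N2 and N8 are gone from the drawn product.

The product `CC[C@:9]1(C)[N:2]=[N:8][CH:4]=[C:5]1C1CC1` holds a new five-membered ring of C9, N2, N8, C4 and C5. In this ring C9 is a stereocentre bearing the methyl group, the ethyl group, N2 and C5, drawn as one configuration, while C4 carries its hydrogen and C5 its cyclopropyl group.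

Gas phase, electronic energies, barriers from the separated molecules; the geometries come from B3LYP-D3(BJ)/def2-SVP. This step's barrier is 10.8 kcal/mol at B3LYP-D3(BJ)/def2-SVP and 13.7 kcal/mol at ωB97M-V/def2-TZVP: it moves by +2.9 kcal/mol. For that change the class's median is +3.7 kcal/mol over 226 steps computed alike; eight of ten lie between +2.8 kcal/mol and +6.4 kcal/mol; this step lies inside that span. In eight of ten or more of these steps the class's median, added to the barrier at B3LYP-D3(BJ)/def2-SVP, gave the barrier at ωB97M-V/def2-TZVP to within 2.7 kcal/mol: on a next step of the class computed alike allow for that much. Held against this step: the sum, 14.5 kcal/mol, lies 0.8 kcal/mol from the barrier at ωB97M-V/def2-TZVP, 13.7 kcal/mol: inside the allowance.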